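The methoxymethyl member: `Br[C:6]#[N+:7][O-:8].COC[C:9](C)=[S:3]>>COC[C@:9]1(C)[O:8][N:7]=[C:6](Br)[S:3]1`. The methyl member: `Br[C:6]#[N+:7][O-:8].C[C:9](C)=[S:3]>>C[C:9]1(C)[O:8][N:7]=[C:6](Br)[S:3]1`. The two reactions shown share their class: either one, taken from left to right as drawn, is a 1,3-dipolar cycloaddition of a nitrile oxide to a thiocarbonyl group.

In both reactions the same bromine-bearing nitrile oxide stands on the left-hand side, its atoms running C6, N7, O8, with the bromine on C6, a triple bond C6-N7 and formal charges on N7 and O8. Its partner on that side is a thiocarbonyl compound, with S3 double-bonded to C9. The right-hand side holds one molecule in place of those two: a ring of five atoms, C9, O8, N7, C6 and S3. The new bonds are C6-S3 and O8-C9. C6-N7 is a double bond on the right-hand side, S3-C9 drops to a single bond, and the formal charges on N7 and O8 are gone. The one group that is changed sits on C9: a methoxymethyl group in the methoxymethyl member, a methyl group in the methyl member, in the same place on both sides of each reaction. C9 is itself an atom whose bonds change, so the group stands right on such an atom. In the methoxymethyl group the carbon joined to C9 is a methylene, and the ether oxygen lies two bonds from C9, further off.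

Reaction energies are ranked with their signs, the more negative being the lower, and not ranked at 1.0 kcal/mol or less apart; right-hand side less left-hand side, taken between the separate, relaxed molecules of the two sides: that is either member's reaction energy; reactants and products keep the structures optimised at B3LYP-D3(BJ)/def2-SVP, where their harmonic frequencies are computed as well; what is compared throughout is the reaction energy at B3LYP-D3(BJ)/def2-SVP in the gas phase; in the free energies the temperature is 298.15 K and each molecule is an ideal gas at 1 atm; both reactions join two molecules into one; the entropy lost with the free motion of two molecules enters only the free energy, with a plus sign. The reaction energies in electronic energy are -47.5 kcal/mol (the methoxymethyl member) and -46.4 kcal/mol (the methyl member); the difference comes to 1.1 kcal/mol, and the lower value belongs to the methoxymethyl member. The methoxymethyl member's reaction energy in free energy amounts to -31.1 kcal/mol, the methyl member's to -30.0 kcal/mol; the difference comes to 1.1 kcal/mol, and the lower value belongs to the methoxymethyl member. The difference, the methyl member's reaction energy less the methoxymethyl member's, is itself a reaction energy: that of a formal exchange, the methyl member's reaction run forwards and the methoxymethyl member's run backwards. The shifts from electronic energy to free energy are +16.4 kcal/mol (the methoxymethyl member) and +16.4 kcal/mol (the methyl member): the difference stays at +1.1 kcal/mol, the same to the tenth. For this class the count runs over 83 pairs, which draw on 59 reactions: 0.8 kcal/mol is the median size of a difference's change, 16.4 kcal/mol that of a reaction energy's shift; in eight pairs out of ten the change is 1.0 kcal/mol or less; a lower member is named in electronic energy in 55 pairs; in free energy that member stays lower in 53, gives way in none, and the call is too close in 2; this pair is one of the pairs counted for the class. If a pair is a new one of this class, carry the difference in electronic energy over unchanged; eight times out of ten the difference in free energy lies within 1.0 kcal/mol of that; in 53 of the 55 ranked pairs the lower member stays the same; for a single reaction energy the median shift is 16.4 kcal/mol: at least twice a difference's 0.8 kcal/mol; the counts compare one setting with the other and give no verdict on the harmonic treatment. The rule holds exactly here: the difference is the same to the tenth at both settings; and the methoxymethyl member keeps the lower reaction energy from electronic energy to free energy.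

How often such an estimate holds was counted on some computed cases of the class; for further cases it may hold less often.

The electronic reaction energies are better taken from ωB97M-V/def2-TZVP, which on the same geometries gives -55.0 kcal/mol for the methoxymethyl member and -54.4 kcal/mol for the methyl member.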